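`COC(=O)[C:8]1=[C:5](C(F)(F)F)[N:2](C)[C:4](=[O:3])[C:10]1=O>>COC(=O)[C:8](/[C:5](C(F)(F)F)=[N:2]/C)=[C:10]=O.[C-:4]#[O+:3]`

`COC(=O)[C:8]1=[C:5](c2ncco2)[N:2](C)[C:4](=[O:3])[C:10]1=[O:7]>>COC(=O)[C:8](/[C:5](c1ncco1)=[N:2]/C)=[C:10]=[O:7].[C-:4]#[O+:3]`

The two reactions shown share their class: either one, taken from left to right as drawn, is a loss of carbon monoxide from a pyrrole-2,3-dione to an imidoylketene.

One group is all that separates the two drawings: the trifluoromethyl member has a trifluoromethyl group on C5, and the oxazol-2-yl member has an oxazol-2-yl ring on that same carbon. On the left-hand side of each reaction stands a single molecule, a five-membered ring of C8, C5, N2, C4 and C10. C8 and C5 are joined by a double bond, C4 carries O3 as a carbonyl oxygen, C10 carries a second carbonyl oxygen, N2 has a methyl group and C8 has a methyl ester. On the right-hand side stand two molecules: an open-chain imidoylketene, and carbon monoxide made up of C4 and O3. The same bonds change in both members. N2-C4 and C4-C10 are gone, so the ring is open and C4 has no bond to the rest of the skeleton. C4-O3 is a double bond on the left and a triple bond on the right, with a formal negative charge on C4 and a formal positive charge on O3. N2-C5 and C10-C8 each rise to a double bond, and C8-C5 drops to a single bond. The changed group sits directly on C5, an atom whose bonds change: C5 is one end of both N2-C5 and C8-C5. N2-C4 starts at a neighbour of C5, and C4-C10 stands further off.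

Only the medium changes; the reaction energies stay electronic and at B3LYP-D3(BJ)/def2-SVP; structures are not part of the comparison: reactants and products are the gas-phase ones in both media; lower means more negative or less positive, and a lower member is named only where the two differ by more than 1.0 kcal/mol; one definition serves both members: right-hand side less left-hand side, taken between the separate, relaxed molecules of the two sides.

In the gas phase, 35.2 kcal/mol is computed as the reaction energy of the trifluoromethyl member, 38.5 kcal/mol as that of the oxazol-2-yl member; the two differ by 3.3 kcal/mol, with the trifluoromethyl member the lower.

In a conductor-like polarizable continuum model of acetonitrile the reaction energy of the trifluoromethyl member is 38.9 kcal/mol and that of the oxazol-2-yl member 43.0 kcal/mol: a difference of 4.1 kcal/mol, and the trifluoromethyl member lies lower.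

Subtracting the trifluoromethyl member's reaction energy from the oxazol-2-yl member's gives the energy of a formal exchange: the oxazol-2-yl member's reaction forwards, the trifluoromethyl member's backwards.

The trifluoromethyl member's reaction energy shifts by +3.7 kcal/mol between the gas phase and the conductor-like model of acetonitrile; the oxazol-2-yl member's shifts by +4.5 kcal/mol; with its sign, the difference is +3.3 kcal/mol before and +4.1 kcal/mol after the change, 0.8 kcal/mol apart.

From 158 reactions of this class 252 pairs were formed and counted: the median sizes are 4.5 kcal/mol for the shift of a reaction energy and 0.7 kcal/mol for the change of a difference; in eight pairs out of ten the change stays at 1.5 kcal/mol or less; of 196 pairs with a lower member in the gas phase, that member is still the lower in the conductor-like model of acetonitrile in 174, the other one in 2, and the call is too close in 20; this pair is one of the pairs counted for the class.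

On a further pair from this class, carry the difference in the gas phase over unchanged; eight times out of ten the difference in the conductor-like model of acetonitrile lies within 1.5 kcal/mol of that; the ranking is kept in 174 of 196 ranked pairs; for a single reaction energy the median shift is 4.5 kcal/mol: at least twice a difference's 0.7 kcal/mol; the counts compare one setting with the other and give no verdict on the continuum model.

Held against that rule, this pair's difference changes by 0.8 kcal/mol, within the rule's 1.5 kcal/mol; the ranking is the same both times: the trifluoromethyl member lies lower in the gas phase and in the conductor-like model of acetonitrile.

How often such an estimate holds was counted on some computed cases of the class; for further cases it may hold less often.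

B3LYP-D3(BJ)/def2-SVP puts the gas-phase reaction energies too high: on the same geometries ωB97M-V/def2-TZVP gives +24.4 kcal/mol for the trifluoromethyl member and +26.9 kcal/mol for the oxazol-2-yl member.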